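The bonds to be made in `[CH:8]#[C:3]COCN1c2c(C(N(S1(=O)=O)Cc1ccccc1)=O)cccc2.c1cc(ccc1OC)[N:1]=[N+:4]=[N-:2]>>[n:2]1[n:4][n:1]([cH:8][c:3]1COCN1c2c(cccc2)C(N(Cc2ccccc2)S1(=O)=O)=O)-c1ccc(OC)cc1` are C8-N1 and C3-N2. No bond is drawn as breaking: C8-C3, N1-N4 and N4-N2 all remain in the product, though each is drawn differently there. In the reactants C8-C3 is a triple bond. C8 is the terminal carbon and bears a hydrogen, which it keeps in the product. C3 carries a methylene group, and the chain continues through an ether oxygen and a second methylene group to a ring nitrogen. That ring is six-membered and holds a sulfonyl group and a carbonyl group, with a benzyl group on its other nitrogen. In the anisyl azide, N1 bears the aromatic ring, with the methoxy group para to it. N4 is the central nitrogen, with a formal positive charge, and N2 is the terminal one, with a formal negative charge. The product holds a new five-membered ring. Its members, in turn, are N1, C8, C3, N2 and N4. As drawn, the step is a cycloaddition of an azide to a terminal alkyne that gives the 1,4-triazole.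

C8 and C3 carry very different groups, and so do N1 and N2. Do the two new bonds have equal lengths at the saddle point, or is one of them shorter? On the lengths, C8-N1 in the transition structure, 2.14 Å, and C3-N2, 2.11 Å, are about the same. The product has a C8-N1 separation of 1.35 Å at the end of the path and C3-N2 measuring 1.36 Å at the product end of the path.

How far have the bonds changed at the saddle point? For what follows, GFN2-xTB yielded charges and Wiberg bond orders. The new bonds appear as C8-N1 with a bond order of 0.26 in the transition structure and C3-N2 with a bond order of 0.28. The alkyne and the azide contribute C8-C3 with a bond order of 2.57, N1-N4 with a bond order of 1.47 and N4-N2 with a bond order of 2.05.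

Which partner gives up electrons at this geometry? Here the substrate has given up electron density at the transition state, and the anisyl azide has taken up electron density at the saddle point.

What remains is the energy: how high does the barrier lie, and where does the step finish?

Structures and energies stem from OrbMol v2, which is a neural network potential. The potential approximates ωB97M-V/def2-TZVPD. Energies and geometries both include a correction from a small network trained on like steps at the potential's target DFT level. Throughout, counting starts at the complex of both partners, in gas-phase electronic energy. The step faces an activation barrier of 24.2 kcal/mol. For the overall change, the calculation returns a reaction energy that comes to -71.2 kcal/mol from start to end of the path. The barrier is counted from a single arrangement and conformer of the partners, and a lower one may exist.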